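Start with what is drawn. The nitrile sulfide `COC(=O)C[C:4]#[N+:1][S-:5]` has three reacting atoms in a row: C4, N1 and S5. C4 carries a methylene, and that methylene carries the methyl ester. N1 sits in the middle with a formal plus charge, and S5 at the tip holds the formal minus charge and bears no substituent at all. The alkene `c1cc([CH:9]=[CH2:3])cs1` has two different ends. C9 bears a hydrogen and the thiophene ring, while C3 is a bare methylene end.

Each end of the alkene can meet each end of the nitrile sulfide, and that gives two ways to close a five-membered ring. On the path called substituted carbon at carbon, `COC(=O)C[C:4]#[N+:1][S-:5].c1cc([CH:9]=[CH2:3])cs1>>COC(=O)C[C:4]1=[N:1][S:5][CH2:3][C@H:9]1c1ccsc1`, C4-C9 and S5-C3 form, and the thienyl-bearing carbon is bonded to C4 in `COC(=O)CC1=NSC[C@H]1c1ccsc1`. On the path called substituted carbon at sulfur, `COC(=O)C[C:4]#[N+:1][S-:5].c1cc([CH:9]=[CH2:3])cs1>>COC(=O)C[C:4]1=[N:1][S:5][C@@H:9](c2ccsc2)[CH2:3]1`, C4-C3 and S5-C9 form, and the thienyl-bearing carbon is bonded to S5 in `COC(=O)C[C:4]1=[N:1][S:5][C@@H:9](c2ccsc2)[CH2:3]1`. In each case the alkene bond between C9 and C3 drops to a single bond, and the triple bond between C4 and N1 drops to a double bond. The ester chain stays on C4 on both paths.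

The forecaster reasoned that S5 would be the soft nucleophilic end and C4 the electrophilic end. It reasoned that the thiophene ring would pull density onto C9 and leave C3 as the site for C4 to attack, though it was probably mistaken about that pull, as this electron-rich ring tends to push density towards C3. The forecaster thought that C4 should pair with C3 and S5 with C9. It argued that the ring on C9 should also sit more easily beside sulfur than beside C4 with its ester chain. The forecaster expected that the substituted carbon at sulfur path would have the lower barrier by a clear margin.

Energies are given in electronic energy at ωB97M-V/def2-TZVP//B3LYP-D3(BJ)/def2-SVP in the gas phase, unless something else is named, and a barrier is counted from the separated molecules. On the order of the two paths, the blind forecast that the substituted carbon at sulfur path would have the lower barrier does not hold: the barrier in electronic energy above the separated molecules at ωB97M-V/def2-TZVP//B3LYP-D3(BJ)/def2-SVP in the gas phase on the substituted carbon at carbon path, 4.4 kcal/mol, is lower than that on the substituted carbon at sulfur path, 7.0 kcal/mol. The blind forecast of 2.5 kcal/mol for the gap by which the substituted carbon at sulfur path would lie below the other, both barriers taken in electronic energy above the separated molecules at ωB97M-V/def2-TZVP//B3LYP-D3(BJ)/def2-SVP in the gas phase, came out 5.1 kcal/mol too large.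

Two measures serve at each transition state, the distance across each new bond and its bond order, and the bond orders are of Wiberg's kind, in the IAO basis, at B3LYP-D3(BJ)/def2-SVP. On the substituted carbon at carbon path the optimised structure has 2.24 Å for C4-C9 and 2.65 Å for S5-C3 at the transition state of the substituted carbon at carbon path. In bond order, C4-C9 stands at 29% of its change in bond order, and S5-C3 stands at 31% of its change in bond order. At the transition state of the substituted carbon at carbon path, S5-C3 and C4-C9 are about equally far along. The substituted carbon at sulfur path pairs the atoms the other way and shows 2.19 Å for C4-C3 and 3.00 Å for S5-C9 at the transition state of the substituted carbon at sulfur path. Here C4-C3 stands at 30% of its change in bond order, and S5-C9 stands at 19% of its change in bond order. The transition state is early in both paths.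

Beyond the transition states come the two ring products, and the reaction energy in electronic energy between the separate, relaxed molecules of the two sides at ωB97M-V/def2-TZVP//B3LYP-D3(BJ)/def2-SVP in the gas phase on the substituted carbon at carbon path, -53.8 kcal/mol, and that on the substituted carbon at sulfur path, -54.2 kcal/mol, are about the same.

At ωB97M-V/def2-TZVP in the gas phase, the substituted carbon at carbon path is favoured over the substituted carbon at sulfur path, of the paths computed. The barrier in electronic energy above the separated molecules at ωB97M-V/def2-TZVP//B3LYP-D3(BJ)/def2-SVP in the gas phase of the substituted carbon at sulfur path lies 2.6 kcal/mol above that of the substituted carbon at carbon path. The levels tried split on whether there is a clear winner. At the level of the geometry, the barrier in electronic energy above the separated molecules at B3LYP-D3(BJ)/def2-SVP in the gas phase on the substituted carbon at carbon path, -0.8 kcal/mol, and that on the substituted carbon at sulfur path, -0.2 kcal/mol, are about the same.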